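Question: for the ring closure `C/[CH:6]=[CH:8]\N[CH:2]=[C:4]=O>>C[C@@H:6]1[C:4](=O)[C@@H:2]2N[C@@H:8]21`, in what sequence do the bonds change, where does the transition state lie, and how high is the barrier?

Start with the reactant `C/[CH:6]=[CH:8]\N[CH:2]=[C:4]=O` as drawn. C2 and C4 are joined by a double bond, and C4 carries a second double bond to oxygen. C6 and C8 form the other carbon-carbon double bond; C6 bears the methyl group. One nitrogen, with its own hydrogen, is bonded to both C2 and C8. In the product `C[C@@H:6]1[C:4](=O)[C@@H:2]2N[C@@H:8]21` there are two new bonds. C6-C4 forms. C2-C8 forms as well. C2-C4 drops to a single bond, and C8-C6 drops to a single bond. The four reacting carbons thus make up a four-membered ring holding the carbonyl group, and C2, C8 and the nitrogen make up a small ring fused to it.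

What would one expect from these structures alone? The forecaster reasoned that the nitrogen on C8 would push electron density onto C6, and that C4 would be the electrophilic carbon of the cumulated system. It reasoned that C6 would therefore attack C4, and that C2 would close onto C8 only afterwards. The forecaster pictured a path in two stages through one saddle point, with the bond to C4 expected to fill the opening stage and the closure of the nitrogen-holding ring expected to fill a distinct second one. The forecaster thought that the tether would spare some cost, but that the short link should force a poor geometry of attack and a distorted ring at the saddle point, so the barrier was guessed above that of an untethered addition. The forecaster judged that one bond would be advanced and the other hardly begun at the saddle point, so that the transition state should be central.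

Two conventions are needed on the way. On the energies, what follows is electronic energy at B3LYP-D3(BJ)/def2-SVP in the gas phase wherever nothing else is named, with each barrier counted from the minimum at the reactant end of the path. On the bonding, charges are IAO charges and bond orders are Wiberg bond orders in the IAO basis.

Now follow the path from the reactant end, watching the two carbon-carbon contacts that are to become bonds. By the calculation, at 4% of the stretch of the path in which the bonds change the electronic energy at B3LYP-D3(BJ)/def2-SVP in the gas phase is 19.0 kcal/mol above the minimum at the reactant end of the path, with C2-C8 at 2.17 Å (bond order 0.03), C6-C4 at 2.43 Å (0.10).

Next, look for the top of the path. The calculation gives a barrier of 31.2 kcal/mol in electronic energy above the minimum at the reactant end of the path at B3LYP-D3(BJ)/def2-SVP in the gas phase, and beside it a barrier of 30.9 kcal/mol in electronic energy above the minimum at the reactant end of the path at ωB97M-V/def2-TZVP//B3LYP-D3(BJ)/def2-SVP in the gas phase. On the height: the blind forecast of 30.0 kcal/mol for the barrier in electronic energy above the minimum at the reactant end of the path at B3LYP-D3(BJ)/def2-SVP in the gas phase came out 1.2 kcal/mol too low, which counts as a hit. As for its place, the transition state lies at 45% of the stretch of the path in which the bonds change. On that place: the blind forecast that the transition state would be central holds: judged by how far the bond changes have come, the transition state is central.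

How do the two new bonds stand relative to each other? The calculation finds that C6-C4 reaches half of its change at 40% of the stretch of the path in which the bonds change, whereas C2-C8 reaches half of its change at 61% of that stretch. On the sequence: the blind forecast that C6-C4 would change before C2-C8 along the path holds: along the path C2-C8 lags behind C6-C4. On the form of the path: the forecast that the path would run in two stages does not hold: the path has a single stage.

Finally, look at the same two bonds near the product end, where both rings are drawn closed: at 98% of the stretch of the path in which the bonds change the electronic energy at B3LYP-D3(BJ)/def2-SVP in the gas phase is 14.5 kcal/mol above the minimum at the reactant end of the path, with C2-C8 at 1.60 Å (bond order 0.81), C6-C4 at 1.54 Å (0.92).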